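Look at the two molecules before you touch any energy: `FC(F)(F)[C:5]([CH:4]=[CH2:7])=[CH2:1]` and `C/[N:9]=[CH:2]/C1OCCO1`. What sits on the atoms that will react? The diene is a chain of four carbons, C1, C5, C4, C7, with double bonds C1-C5 and C4-C7. The trifluoromethyl group hangs on C5, right next to the methylene end C1, while C4 carries a hydrogen and leads on to the other methylene end, C7. In the other molecule the double bond joins C2 and N9. N9 carries a methyl group, and C2 carries a dioxolane ring, a five-membered ring with two oxygens.

Which bonds have to form? Each end of the diene must bond to one atom of the C2-N9 unit, and you can pair them in two ways. On the meta paths C1-C2 and C7-N9 form: `FC(F)(F)[C:5]([CH:4]=[CH2:7])=[CH2:1].C/[N:9]=[CH:2]/C1OCCO1>>C[N:9]1[CH2:7][CH:4]=[C:5](C(F)(F)F)[CH2:1][C@H:2]1C1OCCO1`. On the para paths C7-C2 and C1-N9 form: `FC(F)(F)[C:5]([CH:4]=[CH2:7])=[CH2:1].C/[N:9]=[CH:2]/C1OCCO1>>C[N:9]1[CH2:1][C:5](C(F)(F)F)=[CH:4][CH2:7][C@H:2]1C1OCCO1`. Either way C2-N9 drops to a single bond, C1-C5 and C4-C7 drop to single bonds, and C4-C5 rises to a double bond. Each pairing comes in an exo and an endo form with the same bonds, which gives four paths by name: exo meta, endo meta, endo para and exo para. The reacting atoms form a ring of six atoms at each transition state. The exo meta path ends in `C[N:9]1[CH2:7][CH:4]=[C:5](C(F)(F)F)[CH2:1][C@H:2]1C1OCCO1`, the endo meta path in `C[N:9]1[CH2:7][CH:4]=[C:5](C(F)(F)F)[CH2:1][C@@H:2]1C1OCCO1`, and both para paths in `C[N:9]1[CH2:1][C:5](C(F)(F)F)=[CH:4][CH2:7][C@H:2]1C1OCCO1`. The meta products as drawn are mirror images, but the hand is arbitrary: each path gives both enantiomers of its product. In a meta product the six-membered ring runs N9, C7, C4, C5, C1, C2; in a para product it runs N9, C1, C5, C4, C7, C2.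

Here is what one forecaster expected from the structures alone. The forecaster reasoned that C2 would be the electrophilic end of the imine. It expected positive charge on the three diene carbons left over after the bond to C2. On the para paths that stretch would be C4, C5 and C1, with the trifluoromethyl group on the central atom, where the charge should be smallest. On the meta paths it would be C5, C4 and C7, with the group on a terminal atom bearing substantial charge. The forecaster argued that this arrangement would destabilise the meta paths. For endo against exo, the forecaster reasoned that the dioxolane ring would offer no orbital attraction and would press on the diene methylene carbons in the endo form. The forecaster expected that the exo path would have the lower barrier within each pair. The forecaster judged that the barriers would rise from exo para through endo para and exo meta to endo meta.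

Energies are given in electronic energy at ωB97M-V/def2-TZVP//B3LYP-D3(BJ)/def2-SVP in the gas phase and a barrier is counted from the separated molecules, unless something else is named. As for the four barriers, the blind forecast that the barriers would rise in the order the exo para path, the endo para path, the exo meta path and the endo meta path does not hold: in rising order of the barrier in electronic energy above the separated molecules at ωB97M-V/def2-TZVP//B3LYP-D3(BJ)/def2-SVP in the gas phase: the exo para path, 17.0 kcal/mol; the exo meta path, 19.0 kcal/mol; the endo para path, 21.7 kcal/mol; the endo meta path, 23.6 kcal/mol.

Now put the two exo paths head to head. The exo para path is favoured over the exo meta path, of the paths computed. Measured as a gap, the barrier in electronic energy above the separated molecules at ωB97M-V/def2-TZVP//B3LYP-D3(BJ)/def2-SVP in the gas phase of the exo para path lies 2.0 kcal/mol below that of the exo meta path. Set beside the endo para path, the barrier in electronic energy above the separated molecules at ωB97M-V/def2-TZVP//B3LYP-D3(BJ)/def2-SVP in the gas phase of the exo para path lies 4.7 kcal/mol below that of the endo para path. And the endo meta path? Here the barrier in electronic energy above the separated molecules at ωB97M-V/def2-TZVP//B3LYP-D3(BJ)/def2-SVP in the gas phase of the exo para path lies 6.6 kcal/mol below that of the endo meta path. What about the products? In rising order of the reaction energy in electronic energy between the separate, relaxed molecules of the two sides at ωB97M-V/def2-TZVP//B3LYP-D3(BJ)/def2-SVP in the gas phase: the endo meta path, -39.4 kcal/mol, and the exo meta path, -39.4 kcal/mol, and the endo para path, -39.1 kcal/mol, and the exo para path, -39.1 kcal/mol, about the same.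

Now go to the transition states. Bond orders are Wiberg bond orders in the IAO basis, at B3LYP-D3(BJ)/def2-SVP. The transition state is early in all four paths. Where do the two forming bonds stand on each path? Take the exo meta path: C1-C2 stands at 32% of its change in bond order at the transition state of the exo meta path, and C7-N9 stands at 43% of its change in bond order. On average the two forming bonds stand at 37% of their change in bond order. Next comes the endo meta path: C1-C2 stands at 38% of its change in bond order at the transition state of the endo meta path, and C7-N9 stands at 37% of its change in bond order. C1-C2 and C7-N9 are about equally far along at the transition state of the endo meta path. On to the endo para path: C7-C2 stands at 35% of its change in bond order at the transition state of the endo para path, and C1-N9 stands at 39% of its change in bond order. C1-N9 and C7-C2 are about equally far along at the transition state of the endo para path. Then the exo para path: C7-C2 stands at 27% of its change in bond order at the transition state of the exo para path, and C1-N9 stands at 47% of its change in bond order. On average the two forming bonds stand at 37% of their change in bond order.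

How evenly do the two new bonds move on each path? In rising order of the synchronicity at the transition state: the exo para path, 0.74; the exo meta path, 0.85; the endo para path, 0.94, and the endo meta path, 0.98, about the same.

The two exo paths come with a second pair of numbers, and you can hold them beside the gap you already have: a barrier on the exo para path of 8.5 kcal/mol in electronic energy above the separated molecules at B3LYP-D3(BJ)/def2-SVP in the gas phase and a barrier on the exo meta path of 10.1 kcal/mol in electronic energy above the separated molecules at B3LYP-D3(BJ)/def2-SVP in the gas phase.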